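The question: which atoms react in `[CH:4]#[N+:1][NH-:2].CCN(C)[C:3]#[N:7]>>CCN(C)[c:3]1[nH:2][n:1][cH:4][n:7]1`, and what does the calculation give for the barrier of this step? The groups come first. In `[CH:4]#[N+:1][NH-:2]` the carbon end, C4, carries one hydrogen and no other group, the nitrogen end, N2, also carries one hydrogen, and the central atom, N1, bears no substituent. In `CCN(C)[C:3]#[N:7]` the nitrile carbon, C3, carries an amino nitrogen with an ethyl group and a methyl group on it, and the nitrile nitrogen, N7, is terminal and bears nothing. As drawn, from left to right, this step is a 1,3-dipolar cycloaddition of a nitrile imine to a nitrile.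

The three-atom unit of the nitrile imine runs C4, N1, N2. C4 is triply bonded to N1, N1 is singly bonded to N2, and the formal charges stand on N1, positive, and on N2, negative. The two-atom unit of the nitrile is C3 and N7, joined by a triple bond. The ends of the three-atom unit meet the ends of the two-atom unit. C4-N7 forms, a new bond between carbon and nitrogen. N2-C3 is the other new bond, and it joins the nitrile carbon to the nitrogen that carries the hydrogen. C4-N1 and N7-C3, both drawn triple in the reactants, are ring bonds in the product. At the saddle point the reacting atoms C4, N1, N2, C3 and N7 form a ring of five atoms. The product `CCN(C)[c:3]1[n:7][cH:4][n:1][nH:2]1` holds a new five-membered ring of three nitrogens and two carbons, and it has no formal charges. In it C3 bears the amino group, C4 and N2 each bear their hydrogen, and N1 and N7 bear no substituent.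

The geometries come from B3LYP-D3(BJ)/def2-SVP; the barriers, electronic energies in the gas phase, count from the separated molecules. +3.1 kcal/mol: by so much this step's barrier moves from B3LYP-D3(BJ)/def2-SVP, 3.7 kcal/mol, to B3LYP-D3(BJ)/def2-TZVP, 6.8 kcal/mol. For that change the class's median is +3.3 kcal/mol over 32 steps computed alike; eight of ten lie between +2.6 kcal/mol and +4.2 kcal/mol; this step lies inside that span. The barrier at B3LYP-D3(BJ)/def2-SVP with the class's median added came within 0.9 kcal/mol of the barrier at B3LYP-D3(BJ)/def2-TZVP in eight of ten or more of these steps: allow for as much on a next step of the class. This step's own sum, 7.0 kcal/mol, misses its barrier at B3LYP-D3(BJ)/def2-TZVP by 0.2 kcal/mol: within the allowance; taken as it is, the barrier at B3LYP-D3(BJ)/def2-SVP misses that at B3LYP-D3(BJ)/def2-TZVP by 3.1 kcal/mol; this step is itself among the 32 steps counted.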